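Start at the reactant end of the path, with every bond still as drawn. The reactant is `C/[N:5]=[C:8](/C)[C:3](O)(O)[OH:9]`. It has an imine, with N5 doubly bonded to C8. N5 carries a methyl group and C8 carries another. C8 is also joined to C3, a carbon that holds three hydroxyl groups, and one of these is O9 with its hydrogen.

The product is `C[N:5]1[C@@:8](C)([OH:9])[C:3]1(O)O`. Here N5, C8 and C3 make up a ring of three atoms. The hydroxyl group of O9 now stands on C8, and C3 keeps its other two hydroxyl groups.

Reading one drawing against the other gives the list of changes. C3-O9 breaks. C8-O9 forms, so the hydroxyl group moves from one carbon to its neighbour. C3-N5 forms, and that closes the small ring. C8-N5 drops to a single bond. The reacting atoms N5, C8, C3 and O9 form a ring of four atoms at the transition state.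

Several things are open. Where does O9 stand while it is between its two carbons? Where on the path does the transition state lie? Do the bonds change in one go or in sequence, and where does the ring closure come in? How high is the barrier?

Two conventions are needed to follow the path. For the energies, the level is B3LYP-D3(BJ)/def2-SVP in the gas phase and the energies are given in electronic energy, unless something else is named; a barrier is counted from the minimum at the reactant end of the path. For the bonds, charges are IAO charges and bond orders are Wiberg bond orders in the IAO basis.

The thing to look at near the start of the stretch is O9 and its distance to each of the two carbons, with the gap between C3 and N5 alongside. The calculation finds that at 24% of the stretch of the path in which the bonds change the electronic energy at B3LYP-D3(BJ)/def2-SVP in the gas phase is 54.3 kcal/mol above the minimum at the reactant end of the path, with C3-N5 at 2.47 Å (bond order 0.06), C8-O9 at 1.97 Å (0.21), C3-O9 at 2.04 Å (0.43).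

Next comes the position of the top of the path. According to the computed path, the transition state lies at 38% of the stretch of the path in which the bonds change. The climb to it comes out as a 64.2 kcal/mol barrier in electronic energy above the minimum at the reactant end of the path at B3LYP-D3(BJ)/def2-SVP in the gas phase. A second energy on the same geometries gives a 65.7 kcal/mol barrier in electronic energy above the minimum at the reactant end of the path at ωB97M-V/def2-TZVP//B3LYP-D3(BJ)/def2-SVP in the gas phase.

How is the work shared among the bonds at that top? For the two new bonds, C8-O9 is further along than C3-N5 at the transition state.

Now the question of sequence over the whole path, for the hydroxyl group's arrival on C8 and the ring closure at nitrogen. In the calculation, along the path C3-N5 lags behind C8-O9.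

What remains is the product end. There the things to check are the new contact between C3 and N5, the seat of O9 on C8, and the energy at which the stretch ends: at 100% of the stretch of the path in which the bonds change the electronic energy at B3LYP-D3(BJ)/def2-SVP in the gas phase is 29.8 kcal/mol above the minimum at the reactant end of the path, with C3-N5 at 1.60 Å (bond order 0.83), C8-O9 at 1.38 Å (1.00), C3-O9 at 2.50 Å (0.04).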